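`CC(C)[CH2:2][C:7][N:1](C)C`

Question: how high is the barrier of the step below, and which numbers can carry that name? As drawn, C2 bears an isopropyl group and two hydrogens, one of them H2, and its neighbour C7 bears a dimethylamino group through N1 and no hydrogen: `CC(C)[CH2:2][C:7][N:1](C)C>>CC(C)/[CH:2]=[CH:7]/[N:1](C)C`. As drawn, from left to right, this step is a 1,2-shift of hydrogen in a singlet carbene. The bond H2-C7 forms, the bond H2-C2 breaks, and C2-C7 rises to a double bond.

How high is the saddle point between these two ends? And how far does its height depend on the kind of energy, the level and the medium? Unless something else is named, an energy here is an electronic energy at ωB97M-V/def2-TZVP on geometries from B3LYP-D3(BJ)/def2-SVP in the gas phase and a barrier is counted from the reactant at its lowest located minimum. In the calculation, the step has a barrier that comes to 31.1 kcal/mol above the reactant at its lowest located minimum, in electronic energy at ωB97M-V/def2-TZVP//B3LYP-D3(BJ)/def2-SVP in the gas phase.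

Zero-point energy is the next term, and with it the step shows a barrier that comes to 28.4 kcal/mol above the reactant at its lowest located minimum, in electronic energy with zero-point energy at ωB97M-V/def2-TZVP//B3LYP-D3(BJ)/def2-SVP in the gas phase. Enthalpy comes next, with a barrier that comes to 28.3 kcal/mol above the reactant at its lowest located minimum, in enthalpy at ωB97M-V/def2-TZVP//B3LYP-D3(BJ)/def2-SVP in the gas phase. The free energy of activation is the difference in Gibbs free energy between the saddle point and the reactant, the quantity that enters the rate constant of transition state theory. Taken harmonically, it gives a barrier that comes to 28.8 kcal/mol above the reactant at its lowest located minimum, in free energy (harmonic, 1 atm) at ωB97M-V/def2-TZVP//B3LYP-D3(BJ)/def2-SVP in the gas phase. Grimme's treatment of the low modes gives a barrier that comes to 28.4 kcal/mol above the reactant at its lowest located minimum, in free energy (low modes after Grimme, 1 atm) at ωB97M-V/def2-TZVP//B3LYP-D3(BJ)/def2-SVP in the gas phase. Changing the standard state brings a barrier that comes to 28.8 kcal/mol above the reactant at its lowest located minimum, in free energy (harmonic, 1 M) at ωB97M-V/def2-TZVP//B3LYP-D3(BJ)/def2-SVP in the gas phase. With the Grimme low modes, that standard state brings a barrier that comes to 28.4 kcal/mol above the reactant at its lowest located minimum, in free energy (low modes after Grimme, 1 M) at ωB97M-V/def2-TZVP//B3LYP-D3(BJ)/def2-SVP in the gas phase.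

What happens when the geometries stay and the electronic level changes? With the saddle point and the minima on both sides kept as optimised at B3LYP-D3(BJ)/def2-SVP, the barrier in electronic energy above the reactant at its lowest located minimum in the gas phase comes to 28.9 kcal/mol at B3LYP-D3(BJ)/def2-SVP, 31.6 kcal/mol at B3LYP-D3(BJ)/6-31G(d), 31.6 kcal/mol at M06-2X/6-31G(d), 31.0 kcal/mol at ωB97X-D/6-311+G(d,p) and 31.1 kcal/mol at ωB97M-V/def2-TZVP. Against the geometry's own level, from B3LYP-D3(BJ)/def2-SVP to B3LYP-D3(BJ)/6-31G(d)//B3LYP-D3(BJ)/def2-SVP the barrier, counted from the reactant at its lowest located minimum, rises by 2.7 kcal/mol; both barriers are in electronic energy in the gas phase. Changing the functional too, from B3LYP-D3(BJ)/def2-SVP to M06-2X/6-31G(d)//B3LYP-D3(BJ)/def2-SVP the barrier, counted from the reactant at its lowest located minimum, rises by 2.7 kcal/mol; both barriers are in electronic energy in the gas phase. With a third pairing of functional and basis set, from B3LYP-D3(BJ)/def2-SVP to ωB97X-D/6-311+G(d,p)//B3LYP-D3(BJ)/def2-SVP the barrier, counted from the reactant at its lowest located minimum, rises by 2.1 kcal/mol; both barriers are in electronic energy in the gas phase.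

What does a surrounding continuum do to the saddle point? Going from the gas phase to a conductor-like polarizable continuum model of acetonitrile at B3LYP-D3(BJ)/def2-SVP, in electronic energy, raises the barrier, counted from the reactant at its lowest located minimum, by 2.0 kcal/mol. Next, going from the gas phase to the SMD (solvation model based on density) continuum model of acetonitrile at B3LYP-D3(BJ)/def2-SVP, in electronic energy, raises the barrier, counted from the reactant at its lowest located minimum, by 2.1 kcal/mol. For the other solvent at hand, going from the gas phase to the SMD (solvation model based on density) continuum model of toluene at B3LYP-D3(BJ)/def2-SVP, in electronic energy, moves the barrier, counted from the reactant at its lowest located minimum, by 0.7 kcal/mol: the two values count as about the same.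

Where does the step lead? The step shows a reaction energy that comes to -34.1 kcal/mol between the minima at the two ends of the path, in electronic energy at B3LYP-D3(BJ)/def2-SVP in the gas phase. It also shows a reaction energy that comes to -30.4 kcal/mol between the minima at the two ends of the path, in electronic energy at ωB97M-V/def2-TZVP//B3LYP-D3(BJ)/def2-SVP in the gas phase.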